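The forecaster's first thought, looking at `C/[CH:4]=[CH:9]\[CH2:6][O:7]/[CH:3]=[CH:2]/c1ccncc1`, would be that the six atoms C2, C3, O7, C6, C9 and C4 reorganise through one cyclic arrangement. We can read the bookkeeping off the drawing ourselves. C2 carries the pyridyl ring and sits at the outer end of the vinyl ether. C4 carries the methyl group and sits at the outer end of the allyl part. C2-C4 forms. O7-C6 breaks. C3-O7 rises to a double bond, and so the product `C[C@@H:4]([CH:9]=[CH2:6])[C@H:2](c1ccncc1)[CH:3]=[O:7]` is an aldehyde. C6-C9 rises to a double bond. C2-C3 drops to a single bond. C9-C4 drops to a single bond.

Let us follow the forecaster's reasoning on the two substituents. The forecaster reasoned that the pyridyl ring on C2 would stabilise the starting material through conjugation with the enol ether double bond. It reasoned also that the same ring would spread out radical-like character developing on C2 at the saddle point. On balance the forecaster expected longer partial bonds and some help for the barrier from this group. The methyl group on C4 comes from a cis alkene, and the forecaster thought that it would have to sit pseudo-axial in the chair. That placement was expected to cost something and to push the barrier back up. The forecaster judged that help and penalty would roughly cancel, so that the barrier should land a little under that of an unsubstituted allyl vinyl ether. For the geometry, the forecaster pictured the breaking carbon-oxygen bond as considerably shorter than the forming carbon-carbon bond. The forecaster thought that bond making and bond breaking would both be about midway, and it concluded that the transition state should be called central.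

Now we turn to the calculation, and we start with geometry. At the saddle point the reacting atoms form a ring of six atoms in a chair, and the mode that carries us over it has a single imaginary frequency of 348i cm-1. The new carbon-carbon contact comes next on the board. The optimised structure has a C2-C4 distance of 2.47 Å at the transition state, on its way to a C2-C4 distance of 1.58 Å at the product end of the path. The blind forecast of 2.28 Å for C2-C4 at the transition state came out 0.19 Å too short. Then the ether bond. It starts from an O7-C6 distance of 1.43 Å at the reactant end of the path, and at the top of the path we find an O7-C6 distance of 2.02 Å at the transition state. For this second distance, the forecast of 1.95 Å for O7-C6 came out 0.07 Å too short, which counts as a hit.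

How high is the climb? A word on conventions before we write an energy down: barriers are counted from the minimum at the reactant end of the path; unless something else is named they are given in enthalpy, in the gas phase, at ωB97M-V/def2-TZVP//B3LYP-D3(BJ)/def2-SVP. The computed profile shows a barrier of 28.6 kcal/mol in enthalpy above the minimum at the reactant end of the path at ωB97M-V/def2-TZVP//B3LYP-D3(BJ)/def2-SVP in the gas phase. On the height, then: the blind forecast of 28.5 kcal/mol for the barrier in enthalpy above the minimum at the reactant end of the path at ωB97M-V/def2-TZVP//B3LYP-D3(BJ)/def2-SVP in the gas phase came out 0.1 kcal/mol too low, which counts as a hit. Beyond the saddle point the path ends at the aldehyde, with a reaction energy in enthalpy between the minima at the two ends of the path at ωB97M-V/def2-TZVP//B3LYP-D3(BJ)/def2-SVP in the gas phase that comes to -11.7 kcal/mol.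

What remains is how far each bond has come at the saddle point. We need one more convention here: charges are IAO charges and bond orders are Wiberg bond orders in the IAO basis, at B3LYP-D3(BJ)/def2-SVP. The two partial bonds of the ring show a C2-C4 bond order of 0.24 at the transition state and an O7-C6 bond order of 0.35. Expressed as progress, C2-C4 has made 26% of its change in bond order, while O7-C6 has made 62% of its change in bond order. The forecaster had guessed that both would be about midway, but bond making has come less far than that. As for the sequence, along the path C2-C4 lags behind O7-C6, and along the path the bonds change in one stage. The four bonds that only change order stand at a C3-O7 bond order of 1.46 at the transition state, a C6-C9 bond order of 1.43 and a C2-C3 bond order of 1.41, and the fourth shows a C9-C4 bond order of 1.50. Averaging over the pair that forms and breaks, the two forming and breaking bonds have made 44% of their change in bond order on average. Where that places the saddle point along the path is our closing question: the blind forecast that the transition state would be central holds: this is a central transition state.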